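How far is a step's barrier corrected between two kinds of energy, and what margin do I keep on a further step of the same sort?

Start with the groups around the reacting atoms in `C=C(C)[N:3](N)[O:9][CH:6]=C>>C=C(C)[N+:3](N)([O-:9])[CH:6]=C`: N3 carries an amino group and an isopropenyl group, and C6 is the inner carbon of a vinyl group. A carbon-nitrogen bond forms and a carbon-oxygen bond breaks: this pattern the step shares with the other members of its class, steps that start from one molecule, all from two public data sets, all recomputed at one level. Of a structure only the changing bonds, and which of them have an atom in common, decide on membership; 10 non-hydrogen atoms is the largest member's size.

Now let us go through the drawing slowly. The reactant is a single neutral open-chain molecule with no ring in it. N3 has three neighbours: the nitrogen of the amino group, the central carbon of the isopropenyl group, and O9. That central carbon also bears a methyl group and a methylene end. O9 has two neighbours, N3 and C6, so it bridges the nitrogen and the vinyl group. C6 bears one hydrogen and is double-bonded to a terminal methylene carbon.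

Between the two drawn structures, C6-O9 breaks and N3-C6 forms. The two changing bonds share C6, and N3 and O9 are directly bonded, so C6 exchanges one partner for the atom next to it. In the product, the new N3-C6 bond gives N3 four neighbours and a formal positive charge, while O9 has N3 as its one neighbour and bears a formal negative charge.

The two barriers told here count from the minimum at the reactant end of the path; in this class one molecule passes through the saddle point; all at B3LYP-D3(BJ)/def2-SVP, geometries and harmonic frequencies too, as an ideal gas at 298.15 K and 1 atm. Zero-point energy, thermal enthalpy and entropy all change on the way up; the first two changes, and minus the temperature times the third, make the electronic barrier a free energy of activation. This step has an electronic barrier of 52.8 kcal/mol; in free energy it stands at 52.2 kcal/mol: a correction of -0.6 kcal/mol. Over 111 counted steps of the class: a median correction of -1.6 kcal/mol, -2.4 kcal/mol to -0.5 kcal/mol for four in five; this step's correction lies inside that range. With 1.6 kcal/mol taken off, the electronic barrier met the barrier in free energy within 1.1 kcal/mol in at least four of five counted steps; the same serves for a further step of the class. Applied here the rule yields 51.2 kcal/mol, the calculation 52.2 kcal/mol; that leaves 1.0 kcal/mol, which is inside the margin.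

How often such an estimate holds was counted on some computed cases of the class; for further cases it may hold less often.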